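On seeing `C1CC([CH:1]=[O+:7][BH3-:5])C1>>C1CC([CH2:1][O:7][BH2:5])C1`, the forecaster reasoned that O7 was already bound to B5 and that H5 had to cross from B5 to C1. As drawn, from left to right, this step is a hydride shift from boron to carbon in the Lewis adduct of a borane and a carbonyl compound. In the drawn reactant, B5 carries three hydrogens and O7, while C1 carries one hydrogen, the cyclobutyl group and a double bond to O7. In the drawn product, B5 keeps two hydrogens and O7, and C1 has gained H5.

As H5 left, B5 should lose its negative charge and O7 should give up its positive charge. The C1-O7 double bond should drop to a single bond. The forecaster expected a strong carbon-hydrogen bond and a strong boron-oxygen bond to take the place of a weaker boron-hydrogen bond and the pi part of the carbonyl. It concluded that the step should run strongly downhill. The forecaster reasoned that a strongly downhill step through a cyclic arrangement should have a transition state close to the reactant. It concluded that the saddle point would be early. At that point the B5-H5 bond should be stretched to a limited degree, and the new H5-C1 bond should still be long. The forecaster pictured H5 closer to B5 than to C1. The forecaster judged that squeezing the hydride across the cyclic arrangement would be the main cost of the step. It thought the cyclobutyl group on C1 would donate a little electron density to that carbon and nudge the barrier slightly upward. It guessed one value for the barrier from the adduct and one value for each of the two distances.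

The calculation takes up these questions one bond at a time. The path runs in one stage, and its saddle point has a single imaginary frequency of 249i cm-1. H5-C1 makes up 99% of the stretching of the two forming and breaking bonds in the imaginary mode, and B5-H5 makes up 1% of the stretching of the two forming and breaking bonds in the imaginary mode. For the bond that breaks, the calculation has B5-H5 measuring 1.22 Å at the reactant end of the path, then B5-H5 measuring 1.25 Å at the transition state. The forecast of 1.33 Å for B5-H5 is 0.08 Å longer than the calculated value and counts as a hit. Turning to the bond that forms, the optimised structure has H5-C1 measuring 2.08 Å. The forecast of 1.50 Å for H5-C1 is 0.58 Å shorter than the calculated value. The path ends with H5-C1 measuring 1.10 Å at the product end of the path.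

Distances give only part of the account of the bonding, and the electrons come next. Here the bond orders are of Wiberg's kind, in the IAO basis and the charges are IAO charges, at B3LYP-D3(BJ)/def2-SVP. The bond that forms shows an H5-C1 bond order of 0.06 at the transition state, and the bond that breaks shows a B5-H5 bond order of 0.87. H5-C1 has covered 4% of the way to its product bond order, and B5-H5 has covered 10% of the way to its product bond order. The bonds to O7 appear with a C1-O7 bond order of 1.51 and a B5-O7 bond order of 0.56. The step has a synchronicity of 0.60 at the transition state, and on average the two forming and breaking bonds stand at 7% of their change in bond order at the transition state. On where the saddle point lies along the path, the blind forecast that the transition state would be early holds: the saddle point is early.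

The energies of the step remain. What follows is free energy (low modes after Grimme, 1 atm) at ωB97M-V/def2-TZVP on geometries from B3LYP-D3(BJ)/def2-SVP in the gas phase wherever nothing else is named, with each barrier counted from the reactant at its lowest located minimum. The step comes with a -34.5 kcal/mol reaction energy in free energy (low modes after Grimme, 1 atm) between the separate, relaxed molecules of the two sides at ωB97M-V/def2-TZVP//B3LYP-D3(BJ)/def2-SVP in the gas phase. For the climb to the saddle point, the barrier in free energy (low modes after Grimme, 1 atm) above the reactant at its lowest located minimum in the gas phase, always with the saddle point and the minima on both sides as optimised at B3LYP-D3(BJ)/def2-SVP, comes to 15.8 kcal/mol at B3LYP-D3(BJ)/def2-SVP, 14.9 kcal/mol at B3LYP-D3(BJ)/6-31G(d), 13.5 kcal/mol at M06-2X/6-311+G(d,p), 13.1 kcal/mol at PBE0-D3(BJ)/def2-TZVP and 13.7 kcal/mol at ωB97M-V/def2-TZVP. The blind forecast of 14.0 kcal/mol for the barrier in free energy (low modes after Grimme, 1 atm) above the reactant at its lowest located minimum at ωB97M-V/def2-TZVP//B3LYP-D3(BJ)/def2-SVP in the gas phase lies 0.3 kcal/mol over the calculated value and counts as a hit.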